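Notes to self on the ring closure `[H]/N=[C:3](\[N:8]=[CH:7]/C)[N:1](C)C>>[H]/N=[C:3]1\[N-:8][C@H:7](C)[N+:1]1(C)C`.

Start with what sits where in `[H]/N=[C:3](\[N:8]=[CH:7]/C)[N:1](C)C`. N1 is the dimethylamino nitrogen: two methyl groups and a bond to C3. C3 is the central carbon, bonded to three nitrogens: N1, the imine nitrogen that bears a hydrogen (drawn double to C3), and N8. N8 is drawn double to C7, and C7 bears one hydrogen and one methyl group. The chain of interest runs N1, C3, N8, C7, so joining its two ends closes a ring of four atoms. In the product `[H]/N=[C:3]1\[N-:8][C@H:7](C)[N+:1]1(C)C` the N1-C7 bond forms, and N1 then has four carbon neighbours and a formal positive charge. C7-N8 drops to a single bond, and N8 is left with a formal negative charge. Nothing breaks in the drawing. The bond from C3 to the nitrogen outside the ring stays drawn double.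

What would one expect from the structures alone? The forecaster reasoned that the product separates charge inside a small ring with nothing around to steady the ions, so that the product should lie high in energy. It reasoned that the lone pair on N1 is shared into the neighbouring double bond and would have to be withdrawn from that sharing to attack. The forecaster judged C7 a weak electrophile, and it thought that making C7 tetrahedral would cut the conjugated chain. It also expected poor orbital alignment for an attack across four atoms. From all this the forecaster expected a costly climb. The forecaster inferred from the high-lying product that the transition state should be late. It expected bond formation and charge build-up to go along in one continuous stage, with no plateau between.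

Conventions for everything below: energies are given in electronic energy at B3LYP-D3(BJ)/def2-SVP in the gas phase, unless something else is named, and a barrier is counted from the minimum at the reactant end of the path; charges are IAO charges and bond orders are Wiberg bond orders in the IAO basis.

Now along the path, watching the gap between N1 and C7. Where do the two atoms stand at the reactant end of the stretch, and what has the molecule already paid? The calculation gives that at 2% of the stretch of the path in which the bonds change the electronic energy at B3LYP-D3(BJ)/def2-SVP in the gas phase is 27.2 kcal/mol above the minimum at the reactant end of the path, with N1-C7 at 2.42 Å (bond order 0.06).

Next thing to find is the top. According to the calculation, the transition state lies at 57% of the stretch of the path in which the bonds change. On the position: the blind forecast that the transition state would be late does not hold: judged by how far the bond changes have come, the transition state is central. For the new bond itself, the calculation gives that N1-C7 is half changed at 55% of the stretch of the path in which the bonds change.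

How high is the top? The calculation gives a 43.8 kcal/mol barrier in electronic energy above the minimum at the reactant end of the path at B3LYP-D3(BJ)/def2-SVP in the gas phase. Single points on the same geometries give a 43.0 kcal/mol barrier in electronic energy above the minimum at the reactant end of the path at ωB97M-V/def2-TZVP//B3LYP-D3(BJ)/def2-SVP in the gas phase. On the height: the blind forecast of 38.0 kcal/mol for the barrier in electronic energy above the minimum at the reactant end of the path at B3LYP-D3(BJ)/def2-SVP in the gas phase came out 5.8 kcal/mol too low.

Past the top, look again at N1-C7, now near the product end. The calculation gives that at 94% of the stretch of the path in which the bonds change the electronic energy at B3LYP-D3(BJ)/def2-SVP in the gas phase is 36.8 kcal/mol above the minimum at the reactant end of the path, with N1-C7 at 1.67 Å (bond order 0.78).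

Last question for these notes: how many stages does the path have? On that, the blind forecast that the path would run in one stage holds: the path runs in one stage.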